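On the left of `C[C:4](=[CH2:6])[CH-:8][N+:3](C1CC1)=[CH2:1]>>C[C:4]1=[CH:8][N:3](C2CC2)[CH2:1][CH2:6]1`, a cyclopropyl group sits on N3, a methyl group sits on C4, one hydrogen sits on C8, and C1 and C6 are methylene ends. The step drawn here, read from left to right, is a 1,5-electrocyclisation of a C-vinyl azomethine ylide. The reactant is an open chain of five atoms, C1, N3, C8, C4 and C6, with a formal plus charge on N3 and a formal minus charge on C8. N3 and C1 share a double bond, and so do C4 and C6. The product is a neutral five-membered ring holding one nitrogen, and the new bond C1-C6 closes it. No pair of atoms loses its bond. N3-C1 drops to a single bond, C4-C6 drops to a single bond, and C8-C4 rises to a double bond. By reaction energy is meant the difference between the reactant and the product, each at its lowest located minimum; all energies are electronic energies in the gas phase; the two levels differ in how the energy is computed, not in the structures: the geometries are those of B3LYP-D3(BJ)/def2-SVP. For this step the calculation gives a reaction energy of -43.9 kcal/mol at M06-2X/def2-TZVP and of -47.3 kcal/mol at ωB97M-V/def2-TZVP; the shift is -3.4 kcal/mol. Among the 169 steps counted for this class, the median shift is -3.5 kcal/mol, with eight of ten between -4.4 kcal/mol and -2.1 kcal/mol; this step is among those counted and lies inside that span. With a further step of this class in hand, take 3.5 kcal/mol off the value at M06-2X/def2-TZVP, and the result estimates that step's reaction energy at ωB97M-V/def2-TZVP; 1.4 kcal/mol is the margin, as far as that span reaches from the median; such a margin covers the move from one level to the other and says nothing of the error left at the second. Worked on this step, -43.9 kcal/mol less 3.5 kcal/mol makes -47.4 kcal/mol; the value computed at ωB97M-V/def2-TZVP is -47.3 kcal/mol, a gap of 0.1 kcal/mol, inside the margin; if the 3.5 kcal/mol is left out, the gap comes to 3.4 kcal/mol.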